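`C/[N:1]=[CH:3]/[CH:2]=[C:6](/c1ccc(C#N)cc1)[CH3:8]`

The one change between the two structures lies in the aryl group on C6: `C/[N:1]=[CH:3]/[CH:2]=[C:6](\[CH3:8])c1ccc(C#N)cc1` carries a 4-cyanophenyl group there, and `C/[N:1]=[CH:3]/[CH:2]=[C:6](\[CH3:8])c1cccc([N+](=O)[O-])c1` carries a 3-nitrophenyl group. The rest of the chain is the same in both members: N1 is double-bonded to C3, C3 is joined to C2, C2 is double-bonded to C6, and C6 bears the methyl carbon C8 beside the aryl ring. The step is drawn for the 4-cyanophenyl member as `C/[N:1]=[CH:3]/[CH:2]=[C:6](/c1ccc(C#N)cc1)[CH3:8]>>C[NH:1]/[CH:3]=[CH:2]\[C:6](c1ccc(C#N)cc1)=[CH2:8]`. H8 passes from C8 to N1: the H8-N1 bond forms and the H8-C8 bond breaks. In the drawn product, C8-C6 rises to a double bond, C2-C3 rises to a double bond, C6-C2 drops to a single bond and C3-N1 drops to a single bond. The varied group sits on C6, an atom that makes or breaks no bond to H8. C6 is the neighbour of C8, the atom that gives up H8, and N1 stands at the other end of the chain.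

What does the exchange of this group do to the barrier? Does the transition state place H8 differently between C8 and N1? Where does the step end? Unless something else is named, an energy here is an electronic energy at ωB97M-V/def2-TZVP on geometries from B3LYP-D3(BJ)/def2-SVP in the gas phase and a barrier is counted from the reactant at its lowest located minimum. In the calculation, from the 3-nitrophenyl member to the 4-cyanophenyl member the barrier in electronic energy above the reactant at its lowest located minimum at ωB97M-V/def2-TZVP//B3LYP-D3(BJ)/def2-SVP in the gas phase goes up by 2.0 kcal/mol, from 27.4 kcal/mol to 29.4 kcal/mol.

Next comes the transition state of each member. For this comparison, bond orders are Wiberg bond orders in the IAO basis and charges are IAO charges, at B3LYP-D3(BJ)/def2-SVP. C8 stands next to the varied group, and the bond to ask about is H8-C8, then H8-N1. How far has each of them come in each member? At the transition state of the 4-cyanophenyl member, H8-C8 and H8-N1 are about equally far along, and at the transition state of the 3-nitrophenyl member, H8-C8 and H8-N1 are about equally far along. Set side by side, the two members are about the same in the share of its change in bond order that H8-N1 has made, the share of its change in bond order that H8-C8 has made, the charge on H8, the charge on C8 and the charge on N1, all at the transition state. Along the reaction path, the transition state is central in both members. At the end of the step, the reaction energy in electronic energy between the reactant and the product, each at its lowest located minimum at ωB97M-V/def2-TZVP//B3LYP-D3(BJ)/def2-SVP in the gas phase for the 4-cyanophenyl member, 3.9 kcal/mol, is higher than that for the 3-nitrophenyl member, 1.7 kcal/mol. The calculation also has a barrier for the 4-cyanophenyl member of 25.2 kcal/mol in electronic energy above the reactant at its lowest located minimum at B3LYP-D3(BJ)/def2-SVP in the gas phase and a barrier for the 3-nitrophenyl member of 24.2 kcal/mol in electronic energy above the reactant at its lowest located minimum at B3LYP-D3(BJ)/def2-SVP in the gas phase.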